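The question is which bonds change in the step `C[C@@H:3]1[CH:6]=[C:2](Br)[CH2:8][C:4](=O)[O:5]1>>C/[CH:3]=[CH:6]/[C:2](Br)=[CH2:8].O=[C:4]=[O:5]` and how high its barrier is.

The bonds C8-C4 and C3-O5 break. Four further bonds change order: C8-C2 rises to a double bond, C6-C3 rises to a double bond, O5-C4 rises to a double bond, and C2-C6 drops to a single bond. No new bond joins atoms that were apart in the reactant.

The reactant `C[C@@H:3]1[CH:6]=[C:2](Br)[CH2:8][C:4](=O)[O:5]1` is a six-membered ring, and its labels read C3, C6, C2, C8, C4, O5 and back to C3. C3 is a stereocentre that bears the methyl group and one hydrogen. C6 bears one hydrogen and is double bonded to C2, which carries the bromine. C8 is a methylene group, and it links C2 to C4, the carbonyl carbon of the ester group. O5 is the ring oxygen of that ester group.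

All six ring bonds of this reactant change. Going round the ring, a bond that gains order alternates with one that loses order or breaks. The ring therefore opens at two places and falls into two fragments. C4 leaves with its carbonyl oxygen and with O5 as carbon dioxide, `O=[C:4]=[O:5]`. The other four ring carbons stay joined as the chain of the diene `C/[CH:3]=[CH:6]/[C:2](Br)=[CH2:8]`, with the methyl group still on C3 and the bromine still on C2. In that diene C8 is a terminal methylene, and the double bond at C6-C3 is drawn trans. C3 is a stereocentre in the reactant and a plain alkene carbon in the product.

What remains is the height of the barrier for this fragmentation.

Energies are electronic, at B3LYP-D3(BJ)/def2-SVP; the barrier is counted from the minimum at the reactant end of the path; each number in a solvent rests on single points at the gas-phase geometries and is set against the gas phase; 0.5 kcal/mol or less counts as about the same.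

The calculation finds a barrier of 35.2 kcal/mol in the gas phase.

Acetonitrile lowers the barrier by 2.9 kcal/mol in the conductor-like model and lowers it by 2.0 kcal/mol in SMD.

C3 and C8, the two carbons that give up their bonds to the ester group, are the two ends of the diene.

Toluene lowers the barrier by 1.4 kcal/mol in the conductor-like model and lowers it by 0.7 kcal/mol in SMD.

Acetonitrile leaves the barrier 1.5 kcal/mol below where toluene leaves it, both in the conductor-like model.

Charges are IAO charges.

The labelled atoms are C3, C6, C2, C8, C4 and O5 of the ring as drawn, where C8-C4 and C3-O5 break, C8-C2, C6-C3 and O5-C4 rise to double bonds, and C2-C6 drops to a single bond.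

At the transition state the labelled atoms bear 0.12 e more charge, signs aside, than at the reactant end of the path.

Of every 100 steps computed alike whose labelled atoms bear over 0.10 e more charge, signs aside, at the transition state, acetonitrile in the conductor-like model lowers the barrier in 64, leaves it about the same in 20 and raises it in 16: this step is one of the 64 with the lower barrier; in SMD acetonitrile lowers this step's barrier.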